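The forecaster had before it the two drawn structures, the list of bonds that change, the method and the medium. It had no computed energy, length or bond order. The reactant is `NC(=O)C/C=C/O`, written with labels as `N[C:1](C/[CH:8]=[CH:2]/O)=[O:9]`, and the product is `N[C@:1]12C[C@H:8]1[C@H:2](O)[O:9]2`. In the reactant C1 carries an amino group and is doubly bonded to O9. A single methylene group links C1 to C8, and C8 is doubly bonded to C2, which bears a hydroxyl group. In the product C1-C8 is a new bond and C2-O9 is a new bond. C2-C8 drops to a single bond, and C1-O9 drops to a single bond. The drawn product holds a three-membered ring made of C1, the methylene carbon and C8. It also holds a four-membered ring made of C1, C8, C2 and O9, and the two rings share one edge.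

The forecaster reasoned that closing a small carbon ring and an oxygen-containing ring in the same step should be costly. It thought that nitrogen lone-pair donation would stabilise the carbonyl pi bond, and that this bond would therefore resist being opened. It argued that the carbonyl carbon would be a poor electrophile. The forecaster judged that the hydroxyl-bearing alkene terminus would accept a bond from oxygen only poorly, and that the orbital matching would be poor. From all this a very high barrier was expected. The forecaster assumed that the product would lie far above the reactant in energy, so it expected a late transition state with both new bonds largely made. It expected the carbon-carbon bond to be the more advanced of the two, and it guessed that the carbon-oxygen bond would come somewhat after it while still being fairly short.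

The geometry of the saddle point comes next, where the reacting atoms form a ring of four atoms. For the carbon-carbon contact the optimised structure has C1-C8 at 2.08 Å at the transition state, against C1-C8 at 1.53 Å at the product end of the path. The blind forecast of 2.00 Å for C1-C8 at the transition state was 0.08 Å too short, which counts as a hit. The carbon-oxygen contact is found with C2-O9 at 1.57 Å, and the product minimum has C2-O9 at 1.44 Å at the product end of the path. On that distance, the blind forecast of 1.95 Å for C2-O9 at the transition state was 0.38 Å too long.

How far the bonding has changed is read from bond orders, and here bond orders are Wiberg bond orders in the IAO basis and charges are IAO charges, at B3LYP-D3(BJ)/def2-SVP. In this measure the bond order of C2-O9 at the transition state, 0.70, is larger than that of C1-C8, 0.38. The other two bonds of the ring show a C2-C8 bond order of 1.08 at the transition state and a C1-O9 bond order of 1.14. Counted against the product values, C1-C8 has covered 42% of the way to its product bond order, while C2-O9 has covered 77% of the way to its product bond order. The blind forecast that the carbon-carbon bond would be the more advanced of the two does not hold. Along with this, on average the two forming bonds stand at 60% of their change in bond order. As to the position of the saddle point, the blind forecast that the transition state would be late does not hold: the saddle point is central.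

The charges on the alkene carbons can be followed as well. C8 carries -0.22 e on C8 at the reactant end of the path and -0.43 e on C8 at the transition state. For C2 the values are 0.06 e on C2 at the reactant end of the path and 0.28 e on C2 at the transition state.

The remaining question is how high the saddle point lies. For what follows, energies are given in electronic energy at M06-2X/def2-TZVP//B3LYP-D3(BJ)/def2-SVP in the gas phase, unless something else is named, and a barrier is counted from the minimum at the reactant end of the path. Between the two minima the computation finds a 38.6 kcal/mol reaction energy in electronic energy between the minima at the two ends of the path at M06-2X/def2-TZVP//B3LYP-D3(BJ)/def2-SVP in the gas phase. Two other functionals are applied to the same structures, one giving a barrier in electronic energy above the minimum at the reactant end of the path at B3LYP-D3(BJ)/def2-SVP in the gas phase that comes to 62.6 kcal/mol. The other yields a barrier in electronic energy above the minimum at the reactant end of the path at ωB97M-V/def2-TZVP//B3LYP-D3(BJ)/def2-SVP in the gas phase that comes to 61.4 kcal/mol. The reference value is a barrier in electronic energy above the minimum at the reactant end of the path at M06-2X/def2-TZVP//B3LYP-D3(BJ)/def2-SVP in the gas phase that comes to 62.1 kcal/mol. Regarding this height, the blind forecast of 64.0 kcal/mol for the barrier in electronic energy above the minimum at the reactant end of the path at M06-2X/def2-TZVP//B3LYP-D3(BJ)/def2-SVP in the gas phase was 1.9 kcal/mol too high, which counts as a hit.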